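The forecaster could see the two drawn structures, the list of bonds that change and the chair shape that was asked about; of the energies, lengths and bond orders it could see nothing. The starting material is `CC(=O)O/[CH:5]=[CH:6]/[CH2:7][O:1][CH:4]=[CH2:8]` and the product is `CC(=O)O[C@H:5]([CH2:8][CH:4]=[O:1])[CH:6]=[CH2:7]`. Anyone can read the connectivity off these drawings. O1 is an ether oxygen that carries a vinyl group, C4 and C8, on one side and an allyl chain, C7, C6 and C5, on the other. C5 also bears the acetoxy group. In the product O1 is an aldehyde oxygen, C5 is joined to C8, and C6 and C7 make up a terminal alkene. So C8-C5 forms and O1-C7 breaks, and the reacting atoms form a ring of six at the transition state, a chair.

The forecaster reasoned that everything would happen in a single cyclic shift. It thought that the allyl part would take on some positive charge as its link to the ether oxygen loosened. The forecaster argued that a lone pair of the acetoxy oxygen could steady that charge, and that the ester carbonyl would damp this help. From that the forecaster expected a barrier somewhat under that of the same rearrangement without the substituent. It also expected both partial bonds to be stretched somewhat further than in the plain case. The forecaster reasoned that the strong carbonyl of the aldehyde should make the step give off energy, and that this would keep the transition state from coming late. With bond making thought to be short of complete and bond breaking further on, the forecaster judged that the transition state would be central.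

Geometry comes before energy. For the new carbon-carbon link the optimised saddle point has C8-C5 at 2.35 Å at the transition state, on its way to C8-C5 at 1.54 Å at the product end of the path. On this distance, the blind forecast of 2.32 Å for C8-C5 at the transition state was 0.03 Å too short, which counts as a hit. The ether link starts with O1-C7 at 1.42 Å at the reactant end of the path, and the saddle point shows O1-C7 at 1.97 Å at the transition state. The forecast of 1.95 Å for O1-C7 was 0.02 Å too short, which counts as a hit. The structure is a true saddle point with a single imaginary frequency of 437i cm-1, and in that motion O1-C7 makes up 55% of the stretching of the two forming and breaking bonds in the imaginary mode.

How far has each bond come at that point? A word on the bookkeeping: the charges are IAO charges and the bond orders are of Wiberg's kind, in the IAO basis, at B3LYP-D3(BJ)/def2-SVP. By that count C8-C5 has covered 31% of the way to its product bond order at the transition state, while O1-C7 has covered 58% of the way to its product bond order. The four other bonds of the ring can be read the same way: the calculation has C4-O1 with a bond order of 1.41 and C7-C6 with a bond order of 1.43. Beside them stand C8-C4 with a bond order of 1.51 and C6-C5 with a bond order of 1.45. On average the two forming and breaking bonds stand at 44% of their change in bond order. As to where the saddle point lies along the way, the blind forecast that the transition state would be central holds: the transition state is central.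

Now the energies, and the convention for them: unless something else is named, an energy here is an electronic energy at M06-2X/def2-TZVP on geometries from B3LYP-D3(BJ)/def2-SVP in the gas phase, and a barrier is counted from the minimum at the reactant end of the path. Between starting ether and aldehyde the calculation finds a reaction energy of -14.8 kcal/mol in electronic energy between the minima at the two ends of the path at M06-2X/def2-TZVP//B3LYP-D3(BJ)/def2-SVP in the gas phase. The geometry method itself yields a barrier of 25.6 kcal/mol in electronic energy above the minimum at the reactant end of the path at B3LYP-D3(BJ)/def2-SVP in the gas phase. A second functional on the same geometries gives a barrier of 31.1 kcal/mol in electronic energy above the minimum at the reactant end of the path at ωB97M-V/def2-TZVP//B3LYP-D3(BJ)/def2-SVP in the gas phase. The height of the climb that matters for the comparison is a barrier of 31.8 kcal/mol in electronic energy above the minimum at the reactant end of the path at M06-2X/def2-TZVP//B3LYP-D3(BJ)/def2-SVP in the gas phase. Against that figure, the blind forecast of 26.5 kcal/mol for the barrier in electronic energy above the minimum at the reactant end of the path at M06-2X/def2-TZVP//B3LYP-D3(BJ)/def2-SVP in the gas phase was 5.3 kcal/mol too low.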